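Let's begin at the reactant end of the path, with the two molecules as they stand on the board. Here is the reaction: `CCOC(=O)[C:7]#[N+:6][S-:2].C[C:5](C)=[CH:1]CC#N>>CCOC(=O)[C:7]1=[N:6][S:2][C:5](C)(C)[C@H:1]1CC#N`.

As drawn, from left to right, this step is a 1,3-dipolar cycloaddition of a nitrile sulfide to an alkene.

Take the left-hand molecule, `CCOC(=O)[C:7]#[N+:6][S-:2]`. You see an ester group on C7, a triple bond from C7 to N6, and S2 joined to N6 as the terminal atom of the chain. N6 carries a formal positive charge and S2 a formal negative one.

Now the right-hand molecule, `C[C:5](C)=[CH:1]CC#N`. C5 bears two methyl groups and is double-bonded to C1. C1 carries one hydrogen and a methylene group, and that methylene group holds the cyano group.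

Now cross the arrow to `CCOC(=O)[C:7]1=[N:6][S:2][C:5](C)(C)[C@H:1]1CC#N`. This molecule holds a five-membered ring. Walk round that ring and you meet C7, N6, S2, C5 and C1. Two bonds form, C7-C1 and S2-C5, and each end of the old double bond gains one new neighbour: C1 takes C7, and C5 takes S2. C1-C5 drops to a single bond. C7-N6, drawn as a triple bond on the left, is drawn as a double bond on the right. The right-hand side carries no formal charges. Notice also what stays attached to the same atoms throughout: the ester group on C7, the two methyl groups on C5, and the side chain with its cyano group on C1.

To follow these atoms along the path, you need two conventions. Energies are given in electronic energy at B3LYP-D3(BJ)/def2-SVP in the gas phase, unless something else is named, and a barrier is counted from the complex of the two partners. In the same way, bond orders are Wiberg bond orders in the IAO basis and charges are IAO charges.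

Keep your eye on C7-C1 and S2-C5, the two new bonds. 24% into the stretch of the path in which the bonds change, the electronic energy at B3LYP-D3(BJ)/def2-SVP in the gas phase stands at 13.7 kcal/mol above the complex of the two partners; C7-C1 is 2.26 Å long (bond order 0.24), S2-C5 is 2.98 Å long (0.16).

Where does the transition state lie? The transition state lies at 28% of the stretch of the path in which the bonds change.

How far have the bond changes come there? Judged by how far the bond changes have come, the transition state is early.

And how high is that saddle point? The calculation gives a barrier of 13.8 kcal/mol in electronic energy above the complex of the two partners at B3LYP-D3(BJ)/def2-SVP in the gas phase. Beside it stands a barrier of 16.7 kcal/mol in electronic energy above the complex of the two partners at ωB97M-V/def2-TZVP//B3LYP-D3(BJ)/def2-SVP in the gas phase.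

Along the path the bonds change in one stage.

What do C7-C1 and S2-C5 look like further down the path? 74% into the stretch of the path in which the bonds change, the electronic energy at B3LYP-D3(BJ)/def2-SVP in the gas phase stands at 12.7 kcal/mol below the complex of the two partners; C7-C1 is 1.60 Å long (bond order 0.91), S2-C5 is 2.49 Å long (0.68).

The point at 74% of that stretch is not the path's end: its energy stands 24.0 kcal/mol above the minimum at the product end of the path. The step as a whole comes with a -36.7 kcal/mol reaction energy in electronic energy between the minima at the two ends of the path at B3LYP-D3(BJ)/def2-SVP in the gas phase. On the same geometries the more reliable ωB97M-V/def2-TZVP gives this step a reaction energy of -47.6 kcal/mol.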